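Begin with the bonds that form and break, and keep your eye on them as you read this step. `[Au+:2]<-1(<-[P:4](C)(C(C)(C)C)C(C)(C)C)<-[C:5](#[C:1]1c1cc(-c2c3c(N)ncnc3n(C)c2)ccc1[NH2:3])C>>[Au:2](<-[P:4](C)(C(C)(C)C)C(C)(C)C)[C:1]1=[C:5](C)[NH2+:3]c2c1cc(-c1c3c(ncnc3N)n(c1)C)cc2`. By the drawing, C5-N3 forms while Au2-C5 breaks. Now read the substrate: the alkyne C1-C5 carries a methyl group on C5 and a benzene ring on C1, and that ring holds the amino nitrogen N3 on the carbon next to the one bearing C1. The same benzene ring also carries a pyrrole fused to a pyrimidine, with an amino group on the pyrimidine and a methyl group on a ring nitrogen. At the end, N3, C5, C1 and two benzene carbons make up a five-membered ring, with Au2 on C1. What happens here is the attack of an ortho heteroatom on an aryl alkyne bound to gold. What else sits on the metal? The ligands on Au2 at the start include di-tert-butylmethylphosphine. The system is a singly charged cation, treated without a counterion. Both geometries and energies come from OrbMol v2, a neural network potential.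

The drawing leaves the shape open, so ask it some questions. How far has N3 reached toward C5? C5-N3 is 2.32 Å at the saddle and 1.53 Å at the end. And how far has the metal let go of C5? Au2-C5 goes from 2.30 Å through 2.88 Å at the transition state to 3.14 Å. What happens to the hold on C1? Au2-C1 measures 2.11 Å at the transition state, against 2.30 Å at the start and 2.07 Å at the end. What about the alkyne itself? At the transition state C1-C5 comes to 1.26 Å; it is 1.23 Å at the start and 1.33 Å at the end. How does Au2 sit relative to the alkyne? The angle Au2-C1-C5 reads 115° at the saddle point, against 75° at the start and 134° at the end. And the axis through the metal? At the saddle point the angle P4-Au2-C1 is 169°, at the end 171°.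

Turn now to the energies. OrbMol v2 imitates ωB97M-V/def2-TZVPD; a small network taught at that level on like steps corrected the electronic energies. Zero-point energy is left out of the electronic energies. Values are gas-phase electronic energy, counted from the starting form. How high does the barrier lie? The path passes over a saddle point 15.5 kcal/mol above the start. One initial conformer underlies the barrier. Where does it finish? Counted from the start, the final form is 3.4 kcal/mol lower. From there, you face a barrier that comes to 18.9 kcal/mol for the way back.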